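When people quote "the barrier" for `CC(=O)[C:7]#[N+:8][O-:9]` adding to `C[C:5]#[C:4]C#N`, which number do they mean?

Start with the bonds, before any number. C7-C5 forms between the carbon bearing the acetyl group and the carbon bearing the methyl group. O9-C4 forms between the oxygen and the carbon bearing the cyano group. Nothing on the list of changes breaks outright: C7-N8 and C5-C4, triple bonds as drawn, and N8-O9 all end as bonds of the new ring. The product `CC(=O)[c:7]1[n:8][o:9][c:4](C#N)[c:5]1C` is a five-membered ring made of C7, N8, O9, C4 and C5. At the transition state the reacting atoms form a ring of five atoms as well.

That saddle point is what we want a height for, and two questions stay open. From which starting point is its height counted? And how far does the height move when other methods evaluate the energy on the same geometries?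

We need a convention before any energy. Energies are given in electronic energy at ωB97M-V/def2-TZVP//B3LYP-D3(BJ)/def2-SVP in the gas phase, unless something else is named, and a barrier is counted from the separated molecules. For this step the calculation gives a 15.3 kcal/mol barrier in electronic energy above the separated molecules at ωB97M-V/def2-TZVP//B3LYP-D3(BJ)/def2-SVP in the gas phase.

Now look at the reactant end of the path, where a minimum serves as a starting point of its own. That start gives the saddle point a 20.5 kcal/mol barrier in electronic energy above the complex of the two partners at ωB97M-V/def2-TZVP//B3LYP-D3(BJ)/def2-SVP in the gas phase.

Both numbers belong to one and the same saddle point. The gap between the two zeros also appears at the level used for the geometries. Counted from the complex of the two partners the barrier in electronic energy at B3LYP-D3(BJ)/def2-SVP in the gas phase is 7.4 kcal/mol higher than counted from the separated molecules. One caution: in a basis of this size each partner borrows the other's basis functions once the two are close, which lowers the complex and the transition state by a few kcal/mol against the separated molecules (basis-set superposition).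

Now return to the separated molecules as the zero. Keep the structures and change only the method used for the energy. With the saddle point and the minima on both sides kept as optimised at B3LYP-D3(BJ)/def2-SVP, the barrier in electronic energy above the separated molecules in the gas phase comes to 10.4 kcal/mol at B3LYP-D3(BJ)/def2-SVP, 13.0 kcal/mol at B3LYP-D3(BJ)/def2-TZVP, 10.9 kcal/mol at PBE0-D3(BJ)/def2-SVP, 17.4 kcal/mol at ωB97X-D/def2-TZVP and 15.3 kcal/mol at ωB97M-V/def2-TZVP.

Each of these values can also be read as a shift against the first one in that series. Set against B3LYP-D3(BJ)/def2-SVP, B3LYP-D3(BJ)/def2-TZVP//B3LYP-D3(BJ)/def2-SVP raises the barrier, counted from the separated molecules, by 2.6 kcal/mol, both in electronic energy in the gas phase. Then, set against B3LYP-D3(BJ)/def2-SVP, PBE0-D3(BJ)/def2-SVP//B3LYP-D3(BJ)/def2-SVP moves the barrier, counted from the separated molecules, by 0.5 kcal/mol, which counts as about the same, both in electronic energy in the gas phase. And then, set against B3LYP-D3(BJ)/def2-SVP, ωB97X-D/def2-TZVP//B3LYP-D3(BJ)/def2-SVP raises the barrier, counted from the separated molecules, by 7.1 kcal/mol, both in electronic energy in the gas phase.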